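Here is the step on the board, `c1c2c([c:3]c(c1C(C)C)OC[CH:2]=[CH2:6])[C@]13[C@H]([C@](CCC1)(COC3=O)C)CC2>>[C@H]12CCc3cc(C(C)C)c4[c:3]([C@H:2]([CH2:6])CO4)c3[C@@]32C(=O)OC[C@@]1(C)CCC3`, and we begin with the neighbours of C3. C3 is a carbon of the benzene ring, drawn as the radical centre with no hydrogen on it. One ring neighbour of C3 bears the ether oxygen, and the ring carbon beyond that one carries the isopropyl group. The other ring neighbour of C3 bears a quaternary carbon, which also holds the carbonyl carbon of the ester group. From the ether oxygen, a methylene group leads to C2, the inner alkene carbon, which has one hydrogen. C6 is the terminal methylene carbon. Between the two drawings, C2-C3 forms and C6-C2 becomes single, and the radical centre of the product is C6. This is a five-membered ring closure by an aryl radical on an allyl group.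

How long is the forming bond at the transition state? How far has C6-C2 stretched there? For comparison, the alkene bond appears with a C6-C2 length of 1.32 Å at the reactant end of the path. The saddle point shows a C2-C3 length of 2.29 Å in the transition state and C6-C2 at 1.35 Å in the transition structure. The new ring has C2-C3 measuring 1.55 Å at the end of the path, alongside C6-C2 at 1.48 Å at the end of the path.

Now, how large is the barrier, and what is the energy of the step overall? The source of the geometries and energies is the neural network potential OrbMol v2. For these energies, the scale is gas-phase electronic energy, from the reactant-side minimum. The calculation finds a barrier of 1.3 kcal/mol. Beside it stands a -28.4 kcal/mol reaction energy, between the path's two minima. The path began from a single starting conformer. The potential mimics ωB97M-V in def2-TZVPD.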